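Notes to self, one step: `[CH2:5]=[S:8].Clc1ccc([C:3](=[O:9])[O:10][OH:7])cc1>>[CH2:5]=[S:8]=[O:7].Clc1ccc([C:3]([OH:9])=[O:10])cc1`.

The forecaster reasoned that S8 would attack the outer peroxide oxygen O7 along the weak O7-O10 bond. As drawn, from left to right, this step is an oxidation of a thiocarbonyl compound at sulfur to a sulfine (a thiocarbonyl oxide) by a peracid. Partner A is `[CH2:5]=[S:8]`, which bears C5 and S8, and partner B is `[O:9]=[C:3]([O:10][OH:7])c1ccc(Cl)cc1`, which bears H7, C3, O7, O9 and O10.

Reading the drawing first: S8-O7 and H7-O9 form, while O7-H7 and O7-O10 break. C3 carries the para-chlorophenyl ring, and it is bonded to both O9 and O10. O9 is the carbonyl oxygen of partner B, and O10 links C3 to O7. In the product, O10-C3 rises to a double bond and C3-O9 drops to a single bond.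

The forecaster pictured H7 sliding across to O9 as O7-O10 lengthened. It reasoned that the para-chlorophenyl ring would make O7 a better electrophile and lower the barrier a little. The forecaster judged the sulfur of partner A a soft and polarizable nucleophile with a high-lying lone pair. The forecaster argued that a weak oxygen-oxygen bond and a strongly exothermic reaction would place the transition state early. At that point O7-O10 should be only modestly stretched, and S8-O7 should still be long. H7 should sit largely on O7, and H7-O9 should be only starting to shorten. The forecaster expected a low electronic barrier above the complex of the two partners. It guessed a definite value for that barrier and for the lengths of S8-O7 and H7-O9.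

Now the calculation, geometry to begin with. The saddle point has a single imaginary frequency of 374i cm-1. How close has the sulfur come to the oxygen it takes? The optimised structure has S8-O7 at 2.10 Å at the transition state, to be compared with S8-O7 at 1.51 Å at the product end of the path. The blind forecast of 2.05 Å for S8-O7 at the transition state came out 0.05 Å too short, which counts as a hit.

And the hydrogen on its way across? Here the calculation has H7-O9 at 1.65 Å, to be compared with H7-O9 at 1.00 Å at the product end of the path. The blind forecast of 1.55 Å for H7-O9 at the transition state came out 0.10 Å too short, which counts as a hit.

Next, the two bonds that break. The peroxide link starts with O7-O10 at 1.43 Å at the reactant end of the path and then has O7-O10 at 1.83 Å at the transition state. The bond from O7 to its hydrogen starts with O7-H7 at 0.99 Å at the reactant end of the path and then has O7-H7 at 1.01 Å at the transition state.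

How far along is each bond? By bond order is meant the Wiberg bond order in the IAO basis, by charge the IAO charge, at B3LYP-D3(BJ)/def2-SVP. Among the two new bonds, the bond order of S8-O7 at the transition state, 0.48, is larger than that of H7-O9, 0.15. For the two breaking bonds, the bond order of O7-O10 at the transition state, 0.50, is smaller than that of O7-H7, 0.71. Around the acid carbon and the sulfur, the saddle point has O10-C3 with a bond order of 1.30 at the transition state, C3-O9 with a bond order of 1.56 and C5-S8 with a bond order of 1.95. As fractions of the whole change, S8-O7 stands at 38% of its change in bond order, and O7-O10 stands at 49% of its change in bond order. On the hydrogen side, H7-O9 stands at 14% of its change in bond order, and O7-H7 stands at 7% of its change in bond order. The four forming and breaking bonds have made 27% of their change in bond order on average. The blind forecast that the transition state would be early holds: this is an early transition state. Along the path the bonds change in one stage.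

What moves in the imaginary mode? There, S8-O7 makes up 53% of the stretching of the four forming and breaking bonds in the imaginary mode, and O7-O10 makes up 44% of the stretching of the four forming and breaking bonds in the imaginary mode. The hydrogen contributes through two entries: H7-O9 makes up 3% of the stretching of the four forming and breaking bonds in the imaginary mode, and O7-H7 makes up 0% of the stretching of the four forming and breaking bonds in the imaginary mode.

Which way does charge go? Partner A has given up 0.41 e of charge at the transition state, and partner B has taken up 0.41 e of charge at the transition state. At the sulfur, the calculation has S8 with a charge of 0.05 e at the reactant end of the path and then S8 with a charge of 0.38 e at the transition state. On the frontier orbitals, the gap from the HOMO of partner B to the LUMO of partner A at B3LYP-D3(BJ)/def2-SVP, 4.8 eV, is larger than the gap from the HOMO of partner A to the LUMO of partner B at B3LYP-D3(BJ)/def2-SVP, 4.1 eV.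

Last come the energies, and they need their convention. Unless something else is named, an energy here is an electronic energy at ωB97M-V/def2-TZVP on geometries from B3LYP-D3(BJ)/def2-SVP in the gas phase, and a barrier is counted from the complex of the two partners. The step as a whole comes to a -60.4 kcal/mol reaction energy in electronic energy between the minima at the two ends of the path at ωB97M-V/def2-TZVP//B3LYP-D3(BJ)/def2-SVP in the gas phase. What does it take to reach the saddle point from the separated molecules? The 0.2 kcal/mol of electronic energy to distort partner A, the 26.2 kcal/mol of electronic energy to distort partner B and the electronic interaction energy of -18.0 kcal/mol between them add up to the barrier of 8.4 kcal/mol in electronic energy above the separated molecules at B3LYP-D3(BJ)/def2-SVP in the gas phase. The number to keep for this step is a barrier in electronic energy above the complex of the two partners at ωB97M-V/def2-TZVP//B3LYP-D3(BJ)/def2-SVP in the gas phase that comes to 21.8 kcal/mol. The blind forecast of 9.0 kcal/mol for the barrier in electronic energy above the complex of the two partners at ωB97M-V/def2-TZVP//B3LYP-D3(BJ)/def2-SVP in the gas phase came out 12.8 kcal/mol too low.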